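Begin at the reactant end of the path, before any bond has started to change. The step as drawn is `CCC[C:9](=[O:5])/[CH:4]=[C:1](/C(F)(F)F)[O:3][SiH3:6]>>CCC/[C:9]([O:5][SiH3:6])=[CH:4]/[C:1](C(F)(F)F)=[O:3]`. As drawn, from left to right, this step is a 1,5-shift of a silyl group between the two oxygens of a silyl enol ether of a 1,3-dicarbonyl compound.

Take the reactant apart atom by atom. Where does the silyl group stand at the start? It stands on O3: Si6 is bonded to O3 and to three hydrogens, and to nothing else. O3 is joined to C1 by a single bond. What does C1 carry? Besides O3, it has a trifluoromethyl group and a double bond to C4. C4 carries one hydrogen and links C1 to C9. C9 carries a propyl group and a double bond to O5. So you have a chain of five atoms, O3, C1, C4, C9 and O5, with an oxygen at each end: one oxygen is bonded to silicon, the other to carbon alone.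

Now look at the product end. Where is the silyl group there? On O5. Si6 keeps its three hydrogens, the propyl group stays on C9, the trifluoromethyl group stays on C1, and the hydrogen stays on C4. C9 now has a single bond to O5 and a double bond to C4, and C1 has a double bond to O3.

Which bonds change? You can read them off the two drawings. O5-Si6 forms, and O3-Si6 breaks. That is one bond made and one bond lost, both at the same silicon. The chain then rearranges its double bonds. C9-C4 rises to a double bond, and C1-O3 rises to a double bond. O5-C9 drops to a single bond, and C4-C1 drops to a single bond.

What differs between the two ends, given that the same atoms are present? Look at the groups beside each oxygen. In the reactant, the silylated oxygen O3 stands on the carbon with the trifluoromethyl group, and the carbonyl oxygen O5 stands on the carbon with the propyl group. In the product, the silylated oxygen O5 stands on the carbon with the propyl group, and the carbonyl oxygen O3 stands on the carbon with the trifluoromethyl group. Nothing leaves the carbon chain and nothing joins it: Si6 changes its oxygen.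

A bond's progress is the share made of its change in Wiberg bond order from end to end of the path; the energies, electronic, in the gas phase, at B3LYP-D3(BJ)/def2-SVP, count from the minimum at the reactant end of the path. 6.1 kcal/mol is the barrier, +0.3 kcal/mol the reaction energy. The saddle point has O5-Si6 at 1.92 Å (bond order 0.46) and O3-Si6 at 1.91 Å (bond order 0.46). 49%: so far, on the mean, the two forming and breaking bonds have come at the saddle point; over 31 steps of the class, computed alike, the median is 50%, and the middle eight tenths run from 49% to 50%: this step lies at the lower edge of that span, within a point of its end. Of these steps the half with a reaction energy of +0.7 kcal/mol or under has its saddle points at a median of 49%, the other half at 50%: within a point of each other: in this class the two halves do not part; this step is of the less uphill half. Three classes computed alike, in the order of their median reaction energies, each with that median and with the median of how far the bonds have come at its saddle points: a diimide reduction of an alkene, 231 steps: -71.4 kcal/mol, 21%; an uncatalysed four-centre hydrosilylation of carbon dioxide, 43 steps: -12.1 kcal/mol, 49%; this step's class, 31 steps: +0.7 kcal/mol, 50%. Eight of ten or more of the steps of this step's class keep within one point of its median; allow for as much on a next step of the class.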